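`CC[C:6]#[N+:4][O-:8].C[C:2]#[CH:1]>>CC[c:6]1[n:4][o:8][c:2](C)[cH:1]1`

`CC[C:6]#[N+:4][O-:8].COC[C:2]#[CH:1]>>CC[c:6]1[n:4][o:8][c:2](COC)[cH:1]1`

Each of the two reactions drawn here, read from left to right, is a 1,3-dipolar cycloaddition of a nitrile oxide to an alkyne.

The one change between the two structures is the group on C2: the methyl member carries a methyl group there, and the methoxymethyl member carries a methoxymethyl group, which is a methylene carbon bound to C2, an oxygen on that carbon and a methyl group on that oxygen. Everything else is the same in both reactions. One molecule is a nitrile oxide, a chain of C6, N4 and O8 with an ethyl group on C6, a positive formal charge on N4 and a negative one on O8. The other is a terminal alkyne: C1 carries a hydrogen and is triple-bonded to C2. Two bonds form, C6-C1 and O8-C2, and no bond breaks as drawn. C6-N4 and C1-C2 are drawn as triple bonds in the starting molecules and as ring bonds in the products. The changed group sits directly on C2, an atom that takes on a new bond. Each product is an isoxazole, a ring of five atoms in the order O8, N4, C6, C1, C2, with no formal charges. The ethyl group stays on C6, C1 keeps its hydrogen, and C2 keeps the varied group.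

The numbers compared are electronic energies at B3LYP-D3(BJ)/def2-SVP; the energies in both media rest on the geometries optimised in the gas phase; a barrier means, for both members, the height above the separated molecules; gaps of 1.0 kcal/mol or less are left uncalled.

The barriers in the gas phase are 10.7 kcal/mol for the methyl member and 8.7 kcal/mol for the methoxymethyl member: the two lie 2.0 kcal/mol apart, and the methoxymethyl member has the lower barrier.

The methyl member comes to a barrier of 12.7 kcal/mol in a conductor-like polarizable continuum model of acetonitrile, the methoxymethyl member to one of 10.6 kcal/mol: the two lie 2.1 kcal/mol apart, and the methoxymethyl member has the lower barrier.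

From the gas phase to the conductor-like model of acetonitrile the methyl member's barrier moves by +2.0 kcal/mol and the methoxymethyl member's by +1.9 kcal/mol; the methoxymethyl member's barrier less the methyl member's makes a gap of -2.0 kcal/mol before the change and of -2.1 kcal/mol after, a move of 0.1 kcal/mol.

Over 101 counted pairs, made of 82 reactions of this class, the median size of a barrier's move is 2.0 kcal/mol, that of a gap's move 0.3 kcal/mol; 0.9 kcal/mol or less holds for eight of ten gaps; 51 of the pairs have a gap that is called in the gas phase: in the conductor-like model of acetonitrile the order is kept in 43 of these, turned round in none and too close to call in 8; the count holds this pair too.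

When a further pair of the class is taken up, the gap in the gas phase carries over to the conductor-like model of acetonitrile as it is, within 0.9 kcal/mol in eight cases of ten; a single barrier is another matter: its median move, 2.0 kcal/mol, is at least twice the gap's, 0.3 kcal/mol; how true the continuum model is lies outside these numbers.

Here the gap moves by 0.1 kcal/mol and so lies within the 0.9 kcal/mol that eight of ten keep; the pair's order holds: the methoxymethyl member has the lower barrier in the gas phase and in the conductor-like model of acetonitrile.

How often such an estimate holds was counted on some computed cases of the class; for further cases it may hold less often.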